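`COC(=O)C[C:5]#[N+:8][S-:6].c1csc([C:7]#[CH:9])c1>>COC(=O)C[c:5]1[n:8][s:6][cH:9][c:7]1-c1cccs1`

`COC(=O)C[C:5]#[N+:8][S-:6].FC(F)(F)[C:7]#[CH:9]>>COC(=O)C[c:5]1[n:8][s:6][cH:9][c:7]1C(F)(F)F`

The pair shown is made of two reactions of a single class: from left to right as drawn, a 1,3-dipolar cycloaddition of a nitrile sulfide to an alkyne each time.

Both reactions start from one and the same molecule on the left-hand side, `COC(=O)C[C:5]#[N+:8][S-:6]`: a methyl ester whose methylene carbon carries C5, with C5 triple-bonded to N8 and N8 bonded to S6, a plus charge on N8 and a minus charge on S6. Its partner on the left is a terminal alkyne, with C7 triple-bonded to C9 and a hydrogen on C9: `[CH:9]#[C:7]c1cccs1` in the 2-thienyl member, `[CH:9]#[C:7]C(F)(F)F` in the trifluoromethyl member. The right-hand side of each member is one molecule carrying a new five-membered ring. That ring runs C5, N8, S6, C9, C7 and closes back on C5. Two new bonds stand there that the left-hand side lacks: C5-C7 and S6-C9. No link between two atoms is gone, while both charges are. C5-N8 and C7-C9 are triple bonds on the left and ring bonds on the right.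

The one group changed is the substituent on C7: a 2-thienyl group in the 2-thienyl member, a trifluoromethyl group in the trifluoromethyl member. On the left-hand side that group sits directly on the alkyne carbon C7, an atom whose bonds change. On the right-hand side it sits on the ring carbon C7, which carries the new bond C5-C7 and is bonded to C9.

The four reaction energies are electronic energies, computed for the gas phase; a reaction energy is, for both members, the difference between the separate, relaxed molecules of the two sides, left-hand side subtracted from right-hand side; reactants and products keep the structures optimised at B3LYP-D3(BJ)/def2-SVP, at whichever level their energy is computed; a difference of 1.0 kcal/mol or less is too close to call; above that, the lower reaction energy is the more negative or less positive one.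

The reaction energies at B3LYP-D3(BJ)/def2-SVP are -83.0 kcal/mol (the 2-thienyl member) and -90.5 kcal/mol (the trifluoromethyl member): a difference of 7.5 kcal/mol, and the trifluoromethyl member lies lower.

For the reaction energy at B3LYP-D3(BJ)/def2-TZVP the calculation returns -79.8 kcal/mol for the 2-thienyl member and -86.0 kcal/mol for the trifluoromethyl member; the trifluoromethyl member's reaction energy is the lower of the two, by 6.2 kcal/mol.

The difference, the trifluoromethyl member's reaction energy less the 2-thienyl member's, is what a formal exchange would cost or give: the trifluoromethyl member's reaction forwards together with the 2-thienyl member's backwards.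

From B3LYP-D3(BJ)/def2-SVP to B3LYP-D3(BJ)/def2-TZVP, +3.2 kcal/mol is the shift of the 2-thienyl member's reaction energy and +4.5 kcal/mol that of the trifluoromethyl member's: the difference goes from -7.5 kcal/mol to -6.2 kcal/mol, a change of 1.3 kcal/mol.

In this class, where 363 pairs of 281 reactions are counted, signs aside, the median is 2.7 kcal/mol for a reaction energy's shift and 0.3 kcal/mol for a difference's change, and 0.7 kcal/mol bounds the change in eight pairs out of ten; a lower member is named at B3LYP-D3(BJ)/def2-SVP in 186 pairs; at B3LYP-D3(BJ)/def2-TZVP that member stays lower in 179, gives way in none, and the call is too close in 7; this pair was itself counted.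

Looking ahead to the next pair of this class, estimate the difference at B3LYP-D3(BJ)/def2-TZVP by the one at B3LYP-D3(BJ)/def2-SVP; eight times out of ten the two lie within 0.7 kcal/mol; the ranking is kept in 179 of 186 ranked pairs; single reaction energies are shifted at least twice as much, 2.7 kcal/mol against 0.3 kcal/mol in the median; agreement between the two settings is counted; the accuracy of either level is a separate matter.

The rule, applied to this pair, misses by 1.3 kcal/mol, outside the 0.7 kcal/mol allowed; the trifluoromethyl member stays the lower member, at B3LYP-D3(BJ)/def2-SVP and at B3LYP-D3(BJ)/def2-TZVP.

How often such an estimate holds was counted on some computed cases of the class; for further cases it may hold less often.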